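Five atoms make up the ring in which the bonds change, and a sceptic reads them off the reaction as drawn and from nowhere else: `CC(C)[C:4]#[N+:5][O-:2].CC[C:8]#[CH:1]>>CC[c:8]1[o:2][n:5][c:4](C(C)C)[cH:1]1`. The step drawn here, read from left to right, is a 1,3-dipolar cycloaddition of a nitrile oxide to an alkyne.

The partner `CC(C)[C:4]#[N+:5][O-:2]` supplies three of the five. C4 is bonded to N5 and N5 to O2; C4 bears the isopropyl group, C4-N5 is drawn as a triple bond, N5 carries a formal plus charge and O2 a formal minus charge. The partner `CC[C:8]#[CH:1]` supplies the other two: C8 and C1 share a triple bond, C8 bears the ethyl group and C1 bears a hydrogen. In `CC[c:8]1[o:2][n:5][c:4](C(C)C)[cH:1]1` the five atoms are closed into one ring that runs C4, N5, O2, C8, C1 and back to C4. Two bonds form, then, C4-C1 and O2-C8. N5-O2 stands as a bond on both sides of the arrow, and C4-N5 and C1-C8 remain in the ring as well.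

That much the drawing allows; the rest has to come from the calculation. Energies are given in electronic energy at B3LYP-D3(BJ)/def2-SVP in the gas phase and a barrier is counted from the complex of the two partners, unless something else is named. Likewise, by bond order is meant the Wiberg bond order in the IAO basis, by charge the IAO charge.

Keep an eye on the pair C4 and C1 and on the pair O2 and C8. Where along the path does the transition state lie? 22% of the stretch of the path in which the bonds change lies before the transition state. What stands at C4-C1 and O2-C8 there, in distance and in bond order? The point at 22% of the stretch of the path in which the bonds change has an electronic energy at B3LYP-D3(BJ)/def2-SVP in the gas phase of 15.9 kcal/mol above the complex of the two partners, with 2.21 Å for C4-C1 (bond order 0.26), 2.41 Å for O2-C8 (0.17).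

How high is the barrier, then? The calculation gives a barrier of 15.9 kcal/mol above the complex of the two partners, in electronic energy at B3LYP-D3(BJ)/def2-SVP in the gas phase. Beside it stands a barrier of 18.8 kcal/mol above the complex of the two partners, in electronic energy at ωB97M-V/def2-TZVP//B3LYP-D3(BJ)/def2-SVP in the gas phase.

Is this transition state early or late? At the transition state the two forming bonds stand, on average, at 18% of their change in bond order; under 40% counts as early and over 60% as late, so it is early; the per cent of the stretch measures something else, the place on the way. The path runs in one stage.

What do C4-C1 and O2-C8 show past the transition state? The point at 75% of the stretch of the path in which the bonds change has an electronic energy at B3LYP-D3(BJ)/def2-SVP in the gas phase of 30.4 kcal/mol below the complex of the two partners, with 1.56 Å for C4-C1 (bond order 1.05), 1.84 Å for O2-C8 (0.77). The point at 75% of that stretch is not the path's end: its energy stands 45.9 kcal/mol above the minimum at the product end of the path. The calculation finds a reaction energy that comes to -76.3 kcal/mol between the minima at the two ends of the path, in electronic energy at B3LYP-D3(BJ)/def2-SVP in the gas phase.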